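The question is this: in the step `c1ccc([C:9]2=[C:3](C3OCCO3)[C:10](=[O:6])[C:1](=[O:8])[O:5]2)cc1>>[O+:8]#[C-:1].c1ccc([C:9](=[O:5])[C:3](C2OCCO2)=[C:10]=[O:6])cc1`, which bonds change, and how high is the barrier?

The reactant `[O:8]=[C:1]1[O:5][C:9](c2ccccc2)=[C:3](C2OCCO2)[C:10]1=[O:6]` is a five-membered ring made of O5, C1, C10, C3 and C9. A phenyl group stands on C9, and a dioxolane ring stands on its neighbour C3, joined through the carbon that lies between its two oxygens. C3 and C9 share the one carbon-carbon double bond of the five-membered ring. C10, next to C3, is a ketone carbon bearing O6. C1, next to C10, is a carbonyl carbon bearing O8, and it also carries the ring oxygen O5, so C1 is the carbonyl carbon of a cyclic ester. Two adjacent carbonyl carbons therefore stand between C3 and O5.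

Of the products, `[C-:1]#[O+:8]` is carbon monoxide, made of C1 and O8. C1 has two ring bonds, one to O5 and one to C10, and to leave as carbon monoxide it must give up both. The ring is then open, and the remainder is the chain `[O:6]=[C:10]=[C:3]([C:9](=[O:5])c1ccccc1)C1OCCO1`. O5, with one bond left, ends as the carbonyl oxygen of a benzoyl group whose carbon is C9. C10 ends as the ketene carbon bonded to O6, and C3 carries the benzoyl carbon C9, the dioxolane ring and its link to C10.

Each number in a solvent rests on single points at the gas-phase geometries, in electronic energy at B3LYP-D3(BJ)/def2-SVP, and is set against the gas phase; the barrier is counted from the minimum at the reactant end of the path; up to 0.5 kcal/mol counts as about the same. For this ring opening the calculation finds a barrier of 32.4 kcal/mol in the gas phase. The conductor-like model raises the barrier by 2.7 kcal/mol in acetonitrile and raises it by 1.5 kcal/mol in toluene. SMD raises the barrier by 3.7 kcal/mol in acetonitrile and raises it by 2.4 kcal/mol in toluene. The two continuum models part most for acetonitrile: SMD gives a barrier 1.0 kcal/mol higher than the conductor-like model. The dioxolane ring and the phenyl group stand intact in the product as drawn. Charges are IAO charges. The labelled atoms are the ring atoms O5, C1, C10, C3 and C9 with the carbonyl oxygens O8 and O6: O5-C1 and C1-C10 break, O5-C9 rises to a double bond, C10-C3 rises to a double bond, C3-C9 drops to a single bond, and C1-O8 rises to the triple bond of carbon monoxide. At the transition state the labelled atoms bear about as much charge, signs aside, as at the reactant end of the path. Of every 100 steps computed alike whose labelled atoms bear about as much charge, signs aside, at the transition state, acetonitrile in the conductor-like model lowers the barrier in 54, leaves it about the same in 33 and raises it in 13: this step is one of the 13 with the higher barrier; in SMD acetonitrile raises this step's barrier.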